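The bonds to be made and broken in this step stand in the labels of `C#[C:2][C@@H:9](O)[CH2:8][C:4](C)=O>>O[CH:9]=[CH2:8].C#[C:2][C:4](C)=O`. What is called its class here: steps of two public data sets, computed anew, whose bonds form, break and change in order between the same elements and in the same pattern as this one's.

What is the starting molecule? It is `C#[C:2][C@@H:9](O)[CH2:8][C:4](C)=O`, one open chain that holds a ketone, a secondary alcohol and a terminal alkyne. Read along the reacting atoms, its backbone runs C2, C9, C8, C4.

What sits at each reacting atom? C2 is the inner carbon of the alkyne: it carries a triple bond to the terminal carbon and a single bond to C9. C9 carries the hydroxyl group, one hydrogen, C2 and C8, and it is a stereocentre as drawn. C8 is a methylene group between C9 and C4. C4 is the carbonyl carbon: beyond its oxygen it carries a methyl group and C8.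

Which bonds change? C4-C2 forms. C9-C2 breaks, and C8-C4 breaks. C9-C8 rises to a double bond. No bond to hydrogen stands among the changes, and none to oxygen. The carbon-carbon triple bond stays as drawn.

What comes out? One molecule becomes two. The first, `[CH2:8]=[CH:9]O`, is vinyl alcohol: C9 bears the hydroxyl group and one hydrogen, C8 two hydrogens, and C9 is a stereocentre no longer. The second, `C#[C:2][C:4](C)=O`, is a ketone in which C4 now bears the ethynyl group beside its methyl group and oxygen.

How do the reacting atoms stand at the saddle point? C2, C4, C8 and C9 form a ring of four atoms there.

On geometries from B3LYP-D3(BJ)/def2-SVP throughout: electronic energies in the gas phase, with barriers from the minimum at the reactant end of the path. The barrier of this step: 79.0 kcal/mol at M06-2X/def2-TZVP; 78.9 kcal/mol at ωB97M-V/def2-TZVP; the move, -0.1 kcal/mol. For that change the class's median is +0.6 kcal/mol over 413 steps computed alike; eight of ten lie between -0.9 kcal/mol and +1.7 kcal/mol; this step lies inside that span. In eight of ten or more of these steps the class's median, added to the barrier at M06-2X/def2-TZVP, gave the barrier at ωB97M-V/def2-TZVP to within 1.5 kcal/mol: on a next step of the class computed alike allow for that much. On this step itself 79.0 kcal/mol with the median added gives 79.6 kcal/mol, 0.7 kcal/mol from the 78.9 kcal/mol at ωB97M-V/def2-TZVP: within that allowance; with nothing added the two barriers lie 0.1 kcal/mol apart; this step is one of the 413 steps counted.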